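`C[CH:9]([C:4](N)=O)[NH:5][NH:1]O`

C4-H1 forms, C9-C4 breaks and N1-H1 breaks in the reaction drawn as `C[CH:9]([C:4](N)=O)[NH:5][NH:1]O>>C[CH-:9]/[NH+:5]=[N:1]/O.N[CH:4]=O`. The class of this step gathers steps that start from one molecule, drawn from a public data set and recomputed alike, in each of which, as here, a carbon-hydrogen bond forms, a carbon-carbon bond breaks, a hydrogen-nitrogen bond breaks and a nitrogen-nitrogen single bond becomes a double bond. The sorting looks at the changing bonds and at which of them share an atom, at nothing beyond in the molecule; the members hold up to 10 non-hydrogen atoms.

One molecule goes in and two come out. The starting material is `C[CH:9]([NH:5][NH:1]O)[C:4](N)=O`, a primary amide with a nitrogen chain on the carbon next to the carbonyl group. That carbon, C9, bears a methyl group, one hydrogen, the amide carbon C4 and the nitrogen N5. C4 carries an unsubstituted amino group and the carbonyl oxygen. N5 bears one hydrogen and is singly bonded to N1, and N1 bears a hydroxyl group and the hydrogen H1. One bond forms and two break: H1 comes off N1, C4 comes off C9, and C4-H1 is the new bond. C4 departs as formamide, `NC=O`, where H1 is the hydrogen on the carbonyl carbon. The other product, `C[CH-:9]/[NH+:5]=[N:1]/O`, has a double bond between N5 and N1, with a formal positive charge on N5 and a formal negative charge on C9. Its two formal charges cancel, and formamide carries none.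

Gas phase, electronic energies, barriers from the minimum at the reactant end of the path; the geometries come from B3LYP-D3(BJ)/def2-SVP. +7.0 kcal/mol: by so much this step's barrier moves from B3LYP-D3(BJ)/def2-SVP, 59.2 kcal/mol, to ωB97M-V/def2-TZVP, 66.2 kcal/mol. That move has a median of +7.3 kcal/mol in its class (57 steps computed alike) and runs from +5.9 kcal/mol to +8.8 kcal/mol in eight of ten: this step lies inside that span. The barrier at B3LYP-D3(BJ)/def2-SVP with the class's median added came within 1.5 kcal/mol of the barrier at ωB97M-V/def2-TZVP in eight of ten or more of these steps: allow for as much on a next step of the class. With nothing added this step's barriers at B3LYP-D3(BJ)/def2-SVP and at ωB97M-V/def2-TZVP lie 7.0 kcal/mol apart; the sum with the median, 66.5 kcal/mol, is 0.3 kcal/mol off, within the allowance. This step belongs to the 57 steps counted.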